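Let us put the reaction on the board: `O=[N+]([O-])/[CH:7]=[CH:8]/[CH:2]=[CH2:3].Fc1cccc(C[CH:6]=[O:4])c1>>O=[N+]([O-])[C@H:7]1[CH:8]=[CH:2][CH2:3][O:4][C@@H:6]1Cc1cccc(F)c1`. What sits on the reacting atoms? C7 carries the nitro group and one hydrogen, C8 and C2 each carry a hydrogen, and C3 is a methylene end. On the other partner, `[O:4]=[CH:6]Cc1cccc(F)c1`, C6 carries a hydrogen and a methylene bound to a fluorinated benzene ring, and O4 is bonded to C6 alone. Now we write the second diene, `[CH2:3]=[CH:2]/[CH:8]=[CH:7]/C`: the methyl group stands on C7 in place of the nitro group, and the aldehyde stays as it is. So the one change sits directly on an atom that gains a bond. Two bonds form, C7-C6 at the changed carbon and C3-O4 at the other end of the chain, and a ring of six atoms closes. In the product, C7-C8 and C2-C3 drop to single bonds, C8-C2 rises to a double bond, and C6-O4 drops to a single bond. We write our questions on the board. How high is the barrier for each member? What happens to the bond at C7, and to the one at C3? Where does each reaction end?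

Unless the sentence names something else, read every energy as electronic energy at ωB97M-V/def2-TZVP on geometries from B3LYP-D3(BJ)/def2-SVP in the gas phase and every barrier as measured from the separated molecules. With that agreed, we compare the two dienes, and going from the methyl member to the nitro member lowers the barrier in electronic energy above the separated molecules at ωB97M-V/def2-TZVP//B3LYP-D3(BJ)/def2-SVP in the gas phase by 5.3 kcal/mol, from 26.2 kcal/mol to 20.9 kcal/mol.

Now each member's transition state, taking the bond on the changed carbon to begin with. C7-C6 at the transition state of the methyl member, 2.09 Å, is shorter than that bond at the transition state of the nitro member, 2.16 Å. We walk to the other end of the chain, where C3-O4 at the transition state of the methyl member, 1.99 Å, is longer than that bond at the transition state of the nitro member, 1.93 Å.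

Next we ask how far the bonds have come. Bond orders are Wiberg bond orders in the IAO basis, at B3LYP-D3(BJ)/def2-SVP. The mean share of their change in bond order that the two forming bonds have made at the transition state of the methyl member, 43%, and that at the transition state of the nitro member, 42%, are about the same. At the transition state of the nitro member, C3-O4 and C7-C6 are about equally far along. How evenly do the two bonds change? The nitro member shows a synchronicity of 0.97 at the transition state of the nitro member, and the methyl member shows a synchronicity of 0.92 at the transition state of the methyl member. As for the place on the path, the transition state is central in both members.

Now the end of the path, where the reaction energy in electronic energy between the separate, relaxed molecules of the two sides at ωB97M-V/def2-TZVP//B3LYP-D3(BJ)/def2-SVP in the gas phase for the methyl member, -26.9 kcal/mol, is higher than that for the nitro member, -29.1 kcal/mol. We take one more look at the barriers, where the barrier in electronic energy above the separated molecules at B3LYP-D3(BJ)/def2-SVP in the gas phase for the nitro member, 13.7 kcal/mol, is lower than that for the methyl member, 19.7 kcal/mol. And the C3-O4 distance at the transition state: does it go with the barrier?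

In this pair the lower barrier in electronic energy above the separated molecules at ωB97M-V/def2-TZVP//B3LYP-D3(BJ)/def2-SVP in the gas phase goes with the shorter C3-O4 distance at the transition state. Each member's transition state is the exo one; the endo paths are not compared here.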